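What could the forecaster see? It had the drawn structures, the list of bonds that change, the level and the medium, and it had no computed number at all. The step as drawn is `[CH-:9]=[NH2+:2].CNC(C)[CH2:3]C>>CNC(C)[CH:3](C)[CH2:9][NH2:2]`. Partner A is `[CH-:9]=[NH2+:2]`, which bears N2 and C9, and partner B is `C[CH2:3]C(C)NC`, which bears C3 and H3. C9 carries one hydrogen and a double bond to N2, with the formal negative charge on C9 and the formal positive charge on N2. C3 is a methylene carbon, joined to a methyl group and to the carbon that carries the methylamino group and a second methyl group. In the product C9 is bonded to C3 and to the former H3, and N2 is an amino nitrogen on C9. Two bonds form, C9-H3 and C3-C9; C3-H3 breaks, and C9-N2 drops to a single bond. That much anyone can read. The structures alone do not tell how high the pass lies, how long the changing bonds are at its top, or how far along the path the top comes.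

The forecaster thought that partner A was a carbene with the lone pair of N2 pushed into the empty orbital on C9. It reasoned that C9 would be a stabilised, nucleophilic centre. The forecaster reasoned that the step would be an insertion of C9 into C3-H3. It pictured H3 migrating to C9 as C3-C9 closed. The forecaster reasoned that the lone pair of N2 would have to be partly decoupled from C9 before C9 could take electron density from C3-H3. It expected that decoupling to cost energy. The forecaster thought that C3-H3 would behave like an ordinary secondary carbon-hydrogen bond. It expected no hydride-like hydrogen there. The forecaster inferred its barrier from those costs. The forecaster pictured H3 sitting between C3 and C9 at the top of the path. It expected the two carbons to be only beginning to bond. The forecaster reasoned that bond making would be partial on both coordinates. It concluded that the transition state would be central.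

What does the calculation set against this? One question at a time, and the plainest comes first: is there one passage to speak of at all? The path has a single stage. The motion across it carries a single imaginary frequency of 1020i cm-1. Which atoms does that motion belong to? Of the stretching of the three forming and breaking bonds in the imaginary mode, C3-H3 makes up 83%, and of the stretching of the three forming and breaking bonds in the imaginary mode, C9-H3 makes up 16%.

Now the distances, starting with the bond that gives up its hydrogen. The calculation has a C3-H3 distance of 1.10 Å at the reactant end of the path and a C3-H3 distance of 1.50 Å at the transition state. Where does H3 arrive? For C9-H3 the computed path has a C9-H3 distance of 1.10 Å at the product end of the path and a C9-H3 distance of 1.20 Å at the transition state. The forecast of 1.30 Å for C9-H3 was 0.10 Å too long, which counts as a hit. The carbon-carbon contact is the next thing to check, with a C3-C9 distance of 1.55 Å at the product end of the path and a C3-C9 distance of 2.38 Å at the transition state. The forecast of 2.25 Å for C3-C9 was 0.13 Å too short, which counts as a hit.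

A distance alone leaves a question open: how much bond stands at that distance? Answering it needs a measure, and here the bond orders are of Wiberg's kind, in the IAO basis and the charges are IAO charges, at B3LYP-D3(BJ)/def2-SVP. The three bonds that form or break carry a C3-H3 bond order of 0.27 at the transition state, a C9-H3 bond order of 0.67 and a C3-C9 bond order of 0.48. And C9-N2, the bond drawn double in partner A? It stands at a C9-N2 bond order of 1.37. How far has each bond travelled? C3-H3 has covered 71% of the way to its product bond order, and C9-H3 has covered 71% of the way to its product bond order. C3-C9 has covered 50% of the way to its product bond order. The computed structure has a synchronicity of 0.89 at the transition state. The three forming and breaking bonds have made 64% of their change in bond order on average at the transition state. The blind forecast that the transition state would be central does not hold: the saddle point is late.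

That leaves the height of the pass, and a sceptic wants to know what it is made of and how firmly it can be stated. What do the two partners offer each other in their orbitals? The gap from the HOMO of partner B to the LUMO of partner A at B3LYP-D3(BJ)/def2-SVP, 5.5 eV, is smaller than the gap from the HOMO of partner A to the LUMO of partner B at B3LYP-D3(BJ)/def2-SVP, 6.9 eV. Energies come next, and they need their convention: what follows is electronic energy at ωB97M-V/def2-TZVP on geometries from B3LYP-D3(BJ)/def2-SVP in the gas phase wherever nothing else is named, with each barrier counted from the separated molecules. How is the climb built up from bending the partners and letting them interact? The 4.9 kcal/mol of electronic energy to distort partner A, the 34.2 kcal/mol of electronic energy to distort partner B and the electronic interaction energy of -24.0 kcal/mol between them add up to the barrier of 15.1 kcal/mol in electronic energy above the separated molecules at B3LYP-D3(BJ)/def2-SVP in the gas phase. Of the two bending costs, the electronic distortion energy of partner B at B3LYP-D3(BJ)/def2-SVP in the gas phase, 34.2 kcal/mol, is larger than that of partner A, 4.9 kcal/mol. Is one figure enough? Three methods on the same geometries give a way to test that. The barrier in electronic energy above the separated molecules in the gas phase, always with the saddle point and the minima on both sides as optimised at B3LYP-D3(BJ)/def2-SVP, comes to 15.1 kcal/mol at B3LYP-D3(BJ)/def2-SVP, 23.1 kcal/mol at M06-2X/def2-TZVP and 24.9 kcal/mol at ωB97M-V/def2-TZVP. The blind forecast of 33.0 kcal/mol for the barrier in electronic energy above the separated molecules at ωB97M-V/def2-TZVP//B3LYP-D3(BJ)/def2-SVP in the gas phase was 8.1 kcal/mol too high.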